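Note to self, start with what sits at the reacting atoms as drawn: `C/[CH:8]=[S+:9]/[O-:1].O=C(c1ccco1)[CH:7]=[CH2:2]>>C[C@@H:8]1[S:9][O:1][C@H:7](C(=O)c2ccco2)[CH2:2]1`. The step drawn here, read from left to right, is a 1,3-dipolar cycloaddition of a sulfine (a thiocarbonyl oxide) to an alkene.

In `C/[CH:8]=[S+:9]/[O-:1]`, C8 carries a methyl group and one hydrogen and is double-bonded to S9. S9 bears the formal positive charge and is singly bonded to O1, which bears the formal negative charge. The three-atom unit therefore has carbon at one end, sulfur in the middle and oxygen at the other end. In `[CH2:2]=[CH:7]C(=O)c1ccco1`, the alkene carbons are C7 and C2. C2 is a methylene end with two hydrogens. C7 carries one hydrogen and the carbonyl carbon of the ketone, and that carbonyl carbon is bonded on its other side to a furan ring, at the ring carbon next to the furan oxygen. Nothing on the carbonyl group or the furan ring is labelled, and neither appears among the bonds that change.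

Now pair up the ends. C8-C2 forms, joining the methyl-bearing carbon of the sulfine to the methylene end. O1-C7 forms, joining the sulfine oxygen to the alkene carbon that bears the ketone. In the same step, C8-S9 drops to a single bond and C2-C7 drops to a single bond. S9-O1 is drawn as a single bond on both sides. The calculated transition state is endo, with the ketone carbonyl group s-trans to the reacting C2-C7 double bond, and its reacting atoms form a ring of five atoms.

The product is `C[C@H:8]1[CH2:2][C@@H:7](C(=O)c2ccco2)[O:1][S:9]1`: a neutral ring of C8, S9, O1, C7 and C2, with C8 bearing the methyl group and C7 the ketone group, both drawn as stereocentres.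

Barriers from the separated molecules, in electronic energy, in the gas phase, on geometries optimised at B3LYP-D3(BJ)/def2-SVP. The barrier of this step: 7.5 kcal/mol at B3LYP-D3(BJ)/def2-SVP; 15.5 kcal/mol at B3LYP-D3(BJ)/def2-TZVP; the move, +8.0 kcal/mol. For that change the class's median is +9.3 kcal/mol over 423 steps computed alike; eight of ten lie between +7.8 kcal/mol and +11.0 kcal/mol; this step lies inside that span. For a next step of this class computed alike: add the class's median to the barrier at B3LYP-D3(BJ)/def2-SVP and allow for 1.7 kcal/mol: so near the sum came to the barrier at B3LYP-D3(BJ)/def2-TZVP in eight of ten or more of these steps. Held against this step: the sum, 16.8 kcal/mol, lies 1.3 kcal/mol from the barrier at B3LYP-D3(BJ)/def2-TZVP, 15.5 kcal/mol: inside the allowance.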